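`C/[CH:1]=[S+:8]/[O-:9].[CH:6]#[CH:2]`

The ring of atoms in which the bonds change has five members at the saddle point: C1, S8, O9, C2 and C6. C1, S8 and O9 come from `C/[CH:1]=[S+:8]/[O-:9]`, while C2 and C6 come from `[CH:6]#[CH:2]`. Let us draw the product beside them, `C[C@@H:1]1[S:8][O:9][CH:2]=[CH:6]1`, and walk around it. C1-C6 forms on one side and O9-C2 forms on the other, so two new bonds close the ring. C1-S8 drops to a single bond. C6-C2 is drawn as a triple bond in the reactant and as a double bond in the product. S8-O9 is drawn as a single bond on both sides, and the formal charges on S8 and O9 are gone from the product. C1 keeps its methyl group throughout.

The saddle point and the minima on both sides of it are optimised at B3LYP-D3(BJ)/def2-SVP in the gas phase. Every other level we discuss is a single point on those structures. So we have two questions for the board. How far does the barrier differ when the level differs? And what becomes of the reaction energy? Before we write any energy, one convention: the level is B3LYP-D3(BJ)/def2-SVP in the gas phase and the energies are given in electronic energy, unless something else is named; a barrier is counted from the separated molecules.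

Four other levels remain, and we take them as a chain, so that neighbours on the board share something. We begin with a level that has a new functional and a new basis set. In electronic energy in the gas phase, the change from B3LYP-D3(BJ)/def2-SVP to M06-2X/6-311+G(d,p)//B3LYP-D3(BJ)/def2-SVP raises the barrier, counted from the separated molecules, by 4.9 kcal/mol. The next level keeps that functional and swaps the basis set. In electronic energy in the gas phase, the change from B3LYP-D3(BJ)/def2-SVP to M06-2X/def2-TZVP//B3LYP-D3(BJ)/def2-SVP raises the barrier, counted from the separated molecules, by 9.7 kcal/mol. Now the basis set stays and the functional is exchanged. In electronic energy in the gas phase, the change from B3LYP-D3(BJ)/def2-SVP to ωB97M-V/def2-TZVP//B3LYP-D3(BJ)/def2-SVP raises the barrier, counted from the separated molecules, by 9.7 kcal/mol. The last link returns to the basis set of the geometry's own level, with yet another functional. In electronic energy in the gas phase, the change from B3LYP-D3(BJ)/def2-SVP to ωB97X-D/def2-SVP//B3LYP-D3(BJ)/def2-SVP raises the barrier, counted from the separated molecules, by 4.5 kcal/mol.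

Those are the differences, so now we write the barriers themselves in one column, in the same order. At the head stands the reference, where the calculation has an 11.5 kcal/mol barrier in electronic energy above the separated molecules at B3LYP-D3(BJ)/def2-SVP in the gas phase. Beneath it we enter a 16.4 kcal/mol barrier in electronic energy above the separated molecules at M06-2X/6-311+G(d,p)//B3LYP-D3(BJ)/def2-SVP in the gas phase. The third line carries a 21.3 kcal/mol barrier in electronic energy above the separated molecules at M06-2X/def2-TZVP//B3LYP-D3(BJ)/def2-SVP in the gas phase. The fourth line carries a 21.3 kcal/mol barrier in electronic energy above the separated molecules at ωB97M-V/def2-TZVP//B3LYP-D3(BJ)/def2-SVP in the gas phase. The column closes with a 16.0 kcal/mol barrier in electronic energy above the separated molecules at ωB97X-D/def2-SVP//B3LYP-D3(BJ)/def2-SVP in the gas phase.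

Now the second question, for the whole step from the two reactants to the ring, in a fresh column with the same order of levels. The calculation opens it with a reaction energy in electronic energy between the separate, relaxed molecules of the two sides at B3LYP-D3(BJ)/def2-SVP in the gas phase that comes to -66.0 kcal/mol. Beneath it we enter a reaction energy in electronic energy between the separate, relaxed molecules of the two sides at M06-2X/6-311+G(d,p)//B3LYP-D3(BJ)/def2-SVP in the gas phase that comes to -63.0 kcal/mol. The third line carries a reaction energy in electronic energy between the separate, relaxed molecules of the two sides at M06-2X/def2-TZVP//B3LYP-D3(BJ)/def2-SVP in the gas phase that comes to -53.2 kcal/mol. The fourth line carries a reaction energy in electronic energy between the separate, relaxed molecules of the two sides at ωB97M-V/def2-TZVP//B3LYP-D3(BJ)/def2-SVP in the gas phase that comes to -52.8 kcal/mol. The column closes with a reaction energy in electronic energy between the separate, relaxed molecules of the two sides at ωB97X-D/def2-SVP//B3LYP-D3(BJ)/def2-SVP in the gas phase that comes to -69.9 kcal/mol.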